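Start at the reactant end of the path, with each bond as drawn, and accept nothing that the structures themselves do not show. The reaction is `C/[N+:6]([O-:2])=[CH:7]/C1CC1.COB(OC)[C:8]#[CH:3]>>COB(OC)[C:8]1=[CH:3][O:2][N:6](C)[C@H:7]1C1CC1`.

On the left stands `C/[N+:6]([O-:2])=[CH:7]/C1CC1`. N6 carries a methyl group and a formal positive charge, O2 carries a formal negative charge, and N6 is double-bonded to C7. C7 bears one hydrogen and a cyclopropyl ring. The other partner is `COB(OC)[C:8]#[CH:3]`. C8 and C3 share a triple bond; C8 carries a boron atom with two methoxy groups, and C3 carries a hydrogen. The step drawn here, read from left to right, is a 1,3-dipolar cycloaddition of a nitrone to an alkyne.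

The drawing alone demands some changes. Two bonds form, C7-C8 and O2-C3. C7 and O2 lie at the two ends of the three-atom chain through N6, and C8 and C3 are the two alkyne carbons. C7-N6 drops to a single bond. C8 and C3 stay joined, by a double bond in the product `COB(OC)[C:8]1=[CH:3][O:2][N:6](C)[C@H:7]1C1CC1`. That product holds a five-membered ring. The cyclopropyl ring stays on C7, the boron group stays on C8, and C3 keeps its hydrogen.

A sceptic wants the terms of every number stated. Unless something else is named, barriers are counted from the complex of the two partners and given in electronic energy, in the gas phase, at B3LYP-D3(BJ)/def2-SVP. The charges are IAO charges and the bond orders are of Wiberg's kind, in the IAO basis.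

What distance separates C7 from C8, and O2 from C3, on the way up? The point at 25% of the stretch of the path in which the bonds change has an electronic energy at B3LYP-D3(BJ)/def2-SVP in the gas phase of 12.0 kcal/mol above the complex of the two partners, with 2.48 Å for C7-C8 (bond order 0.13), 2.13 Å for O2-C3 (0.23).

Where does the transition state lie on that stretch? 42% of the stretch of the path in which the bonds change lies before the transition state.

How high is that saddle point? The climb comes out as a 14.9 kcal/mol barrier above the complex of the two partners, in electronic energy at B3LYP-D3(BJ)/def2-SVP in the gas phase, beside a 16.8 kcal/mol barrier above the complex of the two partners, in electronic energy at ωB97M-V/def2-TZVP//B3LYP-D3(BJ)/def2-SVP in the gas phase.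

How far have the bond changes come there? Judged by how far the bond changes have come at the transition state, 33% on average (under 40% early, over 60% late), the transition state is early; the per cent of the stretch says where it lies on the way, which is another measure. The path runs in one stage.

C7, C8, O2 and C3 deserve a second look. And what lengths do C7-C8 and O2-C3 reach at a point beyond the saddle? The point at 96% of the stretch of the path in which the bonds change has an electronic energy at B3LYP-D3(BJ)/def2-SVP in the gas phase of 25.0 kcal/mol below the complex of the two partners, with 1.59 Å for C7-C8 (bond order 0.92), 1.39 Å for O2-C3 (1.03). The point at 96% of that stretch is not the path's end: its energy stands 12.1 kcal/mol above the minimum at the product end of the path. The calculation finds a reaction energy that comes to -37.1 kcal/mol between the minima at the two ends of the path, in electronic energy at B3LYP-D3(BJ)/def2-SVP in the gas phase.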